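A: If the difluoromethyl group at the end of this side chain is replaced by a cyclobutyl group, what happens to the step that opens the ring?

B: Let me sharpen that: how far does a change reach when it touches none of the reacting atoms? Draw the two reactants, `O=[c:3]1[o:9][n:4][c:8]([CH2:5]CC(F)F)[o:2]1` for the difluoromethyl member and `O=[c:3]1[o:9][n:4][c:8]([CH2:5]CC2CCC2)[o:2]1` for the cyclobutyl member. Each has a ring of C3, O9, N4, C8 and O2, with a carbonyl oxygen on C3 and the side chain on C8. The step, here for the difluoromethyl member, is `O=[c:3]1[o:9][n:4][c:8]([CH2:5]CC(F)F)[o:2]1>>O=[C:3]=[O:9].FC(F)C[CH2:5][N:4]=[C:8]=[O:2]`. Reading the two sides, C5-N4 forms, C5-C8 breaks, N4-O9 and C3-O2 break, and carbon dioxide leaves. C5 carries a methylene, and that methylene carries the varied group. So the change sits on the chain, beyond the reacting atoms.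

Three things are open. Does the barrier respond? Do the four bonds stand in different places at the transition state? Where does each step end?

What follows is electronic energy at ωB97M-V/def2-TZVP on geometries from B3LYP-D3(BJ)/def2-SVP in the gas phase wherever nothing else is named, with each barrier counted from the reactant at its lowest located minimum. In the calculation, from the cyclobutyl member to the difluoromethyl member the barrier in electronic energy above the reactant at its lowest located minimum at ωB97M-V/def2-TZVP//B3LYP-D3(BJ)/def2-SVP in the gas phase goes down by 1.3 kcal/mol, from 42.9 kcal/mol to 41.6 kcal/mol.

Now for the saddle points. By bond order is meant the Wiberg bond order in the IAO basis, by charge the IAO charge, at B3LYP-D3(BJ)/def2-SVP. Start with C5-N4 and C5-C8, the two bonds at C5, and read the two ring bonds beside them. The difluoromethyl member shows C5-N4 at 2.20 Å and C5-C8 at 1.56 Å and N4-O9 at 1.92 Å and C3-O2 at 2.24 Å at the transition state of the difluoromethyl member. The cyclobutyl member shows C5-N4 at 2.20 Å and C5-C8 at 1.57 Å and N4-O9 at 1.94 Å and C3-O2 at 2.19 Å at the transition state of the cyclobutyl member. Set side by side, the two members are about the same in the C5-N4 distance, the C5-C8 distance, the N4-O9 distance, the charge on C5, the charge on C8, the charge on N4, the charge on O9, the charge on C3 and the charge on O2, all at the transition state. That leaves C3-O2. Here the optimised structures give this contrast: C3-O2 at the transition state of the cyclobutyl member, 2.19 Å, is shorter than that bond at the transition state of the difluoromethyl member, 2.24 Å.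

Which bonds have come furthest inside each member? At the transition state of the difluoromethyl member, C3-O2 is further along than N4-O9. Now compare N4-O9 with the two bonds at C5: at the transition state of the difluoromethyl member, N4-O9 is further along than C5-N4, and N4-O9 is further along than C5-C8 at the transition state of the difluoromethyl member. Turn to the cyclobutyl member and the same comparison: N4-O9 is further along than C5-N4 at the transition state of the cyclobutyl member, and N4-O9 is further along than C5-C8 at the transition state of the cyclobutyl member. Then C3-O2 in that member: at the transition state of the cyclobutyl member, C5-N4 is less advanced than C3-O2, and at the transition state of the cyclobutyl member, C5-C8 is less advanced than C3-O2. Along the path, the transition state is central in both members.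

Where does the step end, once carbon dioxide has gone? In the calculation, the reaction energy in electronic energy between the separate, relaxed molecules of the two sides at ωB97M-V/def2-TZVP//B3LYP-D3(BJ)/def2-SVP in the gas phase for the cyclobutyl member, -35.1 kcal/mol, is higher than that for the difluoromethyl member, -36.7 kcal/mol.

Finally, return to the two barriers: the barrier in electronic energy above the reactant at its lowest located minimum at B3LYP-D3(BJ)/def2-SVP in the gas phase for the cyclobutyl member, 39.8 kcal/mol, and that for the difluoromethyl member, 39.1 kcal/mol, are about the same.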